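`CC[C:4](=[CH2:6])[CH2:2][O:3][C:7](SC)=[S:8]`

Start with the bonds to be made and broken, S8-C6 and O3-C2, and read them off `CC[C:4](=[CH2:6])[CH2:2][O:3][C:7](SC)=[S:8]>>CC[C:4]([CH2:6][S:8][C:7](SC)=[O:3])=[CH2:2]`. The step drawn here, read from left to right, is a [3,3] rearrangement of an O-allylic thiono compound to the S-allylic thiolo compound, drawn as one step. What do you have on the left? In this molecule the methylene carbon C2 joins O3 to C4, and C4 carries an ethyl group and a double bond to the methylene end C6. O3 is bonded to C7, which carries a methylthio group and a double bond to S8. What do you have on the right? You have an isomer of that molecule: S8-C6 forms and O3-C2 breaks. At the heteroatoms, C7-O3 rises to a double bond and S8-C7 drops to a single bond. What happens on the carbon side? C2-C4 rises to a double bond and C4-C6 drops to a single bond, leaving C2 as the methylene end. How many hydrogens do those two end carbons carry? C2 and C6 each carry two. At the saddle point the reacting atoms form a ring of six atoms, in the boat form.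

The zero of every barrier is the reactant at its lowest located minimum; the level is B3LYP-D3(BJ)/def2-SVP throughout, and the kind of energy is electronic; the geometries are those optimised in the gas phase, and a solvent model enters by single-point energies on them. The barrier of this step is 26.5 kcal/mol in the gas phase, 24.7 kcal/mol in a conductor-like polarizable continuum model of acetonitrile: the change of medium shifts the barrier by -1.8 kcal/mol. With 367 steps of this class counted, the shift of the barrier has -1.6 kcal/mol as its median and -2.5 kcal/mol to -0.5 kcal/mol as the span of eight in ten; this step, itself counted, lies within that span. Where a further step of this class comes in, take 1.6 kcal/mol off the value in the gas phase, and the result estimates that step's barrier in the conductor-like model of acetonitrile, in most cases within 1.1 kcal/mol (so far does the span reach from its median); the margin is as wide as the shift scatters in the class and says nothing of a model's accuracy; with 1.1 kcal/mol of margin on 1.6 kcal/mol, eight cases of ten share the sign of the shift, while its size runs from -2.5 kcal/mol to -0.5 kcal/mol. With this step's own numbers the rule reads 26.5 kcal/mol less 1.6 kcal/mol, or 24.9 kcal/mol, while the conductor-like model of acetonitrile gives 24.7 kcal/mol, so that 0.2 kcal/mol lies between the two, inside the margin; had nothing been taken off, 1.8 kcal/mol would lie between the two.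

How often such an estimate holds was counted on some computed cases of the class; for further cases it may hold less often.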